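`C/[N:6]=[N+:3](\C)[N-:8]C(=O)C(F)(F)F.Cl[C:7]#[CH:9]>>C[N:6]1[N:3](C)[N:8](C(=O)C(F)(F)F)[C:7](Cl)=[CH:9]1`

`C/[N:6]=[N+:3](\C)[N-:8]c1cc(F)cc(F)c1.Cl[C:7]#[CH:9]>>C[N:6]1[N:3](C)[N:8](c2cc(F)cc(F)c2)[C:7](Cl)=[CH:9]1`

As drawn, from left to right, either reaction is a 1,3-dipolar cycloaddition of an azimine to an alkyne.

One change between the two structures: the group on N8, which is trifluoroacetyl in the trifluoroacetyl member and 3,5-difluorophenyl in the 3,5-difluorophenyl member. The trifluoroacetyl group is attached through its carbonyl carbon, which also bears a trifluoromethyl group. The 3,5-difluorophenyl group is attached through a carbon of a benzene ring, with fluorine at both positions meta to that carbon. This group stands directly on an atom that gains a bond.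

Everything else is common to both members. The azimine is a chain of three nitrogens, N6, N3 and N8. N6 carries a methyl group and is double-bonded to N3. N3 carries a methyl group and the formal positive charge. N8 carries the formal negative charge. The partner is chloroacetylene, with chlorine on C7, hydrogen on C9 and a triple bond between them.

Two bonds form: N6-C9 and N8-C7. No bond breaks as drawn. N6-N3 drops to a single bond, and C9-C7 goes from triple to double.

Each product is a neutral five-membered ring, running N6, N3, N8, C7, C9, with no formal charges left. Methyl groups stay on N6 and N3, the varied group on N8, chlorine on C7 and hydrogen on C9.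

No structure is optimised anew for either level: the geometries are those of B3LYP-D3(BJ)/def2-SVP; for either member a barrier is the height above the separated molecules; a gap is called only where it is larger than 1.0 kcal/mol; the barriers are given in electronic energy, in the gas phase.

The barriers at B3LYP-D3(BJ)/def2-SVP are 8.3 kcal/mol for the trifluoroacetyl member and 11.6 kcal/mol for the 3,5-difluorophenyl member: the trifluoroacetyl member has the lower barrier, by 3.3 kcal/mol.

At ωB97M-V/def2-TZVP, the trifluoroacetyl member has a barrier of 13.9 kcal/mol and the 3,5-difluorophenyl member one of 15.7 kcal/mol: the two lie 1.8 kcal/mol apart, and the trifluoroacetyl member has the lower barrier.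

With the change of level the trifluoroacetyl member's barrier moves by +5.6 kcal/mol and the 3,5-difluorophenyl member's by +4.1 kcal/mol; the gap, the 3,5-difluorophenyl member's barrier less the trifluoroacetyl member's, goes from +3.3 kcal/mol to +1.8 kcal/mol: a move of 1.5 kcal/mol.

Taking the counted pairs of the class together, 354 pairs of 297 reactions, a single barrier moves by a median of 6.0 kcal/mol, the gap of a pair by a median of 0.5 kcal/mol, signs left aside; eight of ten gaps stay within 1.6 kcal/mol; of the 213 pairs with a called gap at B3LYP-D3(BJ)/def2-SVP the order is the same at ωB97M-V/def2-TZVP for 187, the other way round for 1 and too close to call for 25; this pair is one of those counted.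

Where a further pair of the class comes in, the gap at ωB97M-V/def2-TZVP is usually found within 1.6 kcal/mol of the gap at B3LYP-D3(BJ)/def2-SVP; against a gap's 0.5 kcal/mol, a barrier's own median move is 6.0 kcal/mol: twice as much or more; these numbers are on the change of level alone, not on how true either level is.

This pair's gap moves by 1.5 kcal/mol, within the allowance of 1.6 kcal/mol; the order of the two holds, with the trifluoroacetyl member the lower at B3LYP-D3(BJ)/def2-SVP as at ωB97M-V/def2-TZVP.

How often such an estimate holds was counted on some computed cases of the class; for further cases it may hold less often.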